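In `O=[C:4]1[CH2:1]/[C:9](=C\Cc2ccccc2)[O:3]1>>O=[C:4]=[CH2:1].C(Cc1ccccc1)=[C:9]=[O:3]` two bonds have to break, C1-C9 and C4-O3, and two bonds of the same ring, C1-C4 and O3-C9, have to be made double. As drawn, from left to right, this step is a [2+2] cycloreversion of a 4-alkylidene beta-lactone to two ketenes. The reactant, `O=[C:4]1[CH2:1]/[C:9](=C\Cc2ccccc2)[O:3]1`, holds a four-membered ring of C4, C1, C9 and O3, in which C4 is bonded to C1 and O3, and C9 is bonded to C1 and O3. C4 is a carbonyl carbon: it bears an exocyclic oxygen through a double bond, and with O3 it forms the ester group of the ring. C1 is a methylene carbon between C4 and C9, with two hydrogens. C9 bears an exocyclic carbon-carbon double bond; the outer alkene carbon carries one hydrogen and a methylene group, and that methylene group carries a phenyl ring. O3 is the ring oxygen, bonded to the carbonyl carbon C4 on one side and to the alkene carbon C9 on the other. The two bonds that break lie opposite each other in the ring, and they divide its atoms into the pairs C4 and C1, and C9 and O3. C1-C4 rises to a double bond, and O3-C9 rises to a double bond. In the ketene `[CH2:1]=[C:4]=O`, C4 now bears two double bonds, one to its oxygen and one to C1. In the ketene `[O:3]=[C:9]=CCc1ccccc1`, C9 now bears two double bonds, one to O3 and one to the alkene carbon that carries the phenyl-bearing methylene group. The geometries come from B3LYP-D3(BJ)/def2-SVP; the barriers, electronic energies in the gas phase, count from the reactant at its lowest located minimum. From M06-2X/def2-TZVP to ωB97M-V/def2-TZVP this step's barrier goes from 50.7 kcal/mol to 50.7 kcal/mol: by 0.0 kcal/mol. Of its class 55 steps are computed alike: for them that move has a median of +0.5 kcal/mol, and eight of ten lie between +0.1 kcal/mol and +1.0 kcal/mol: this step lies under the lower end of that span. Between M06-2X/def2-TZVP and ωB97M-V/def2-TZVP the class's median move is small, +0.5 kcal/mol: on a next step of this class computed alike it is the allowance that counts: 0.5 kcal/mol around the barrier at M06-2X/def2-TZVP with the median added, as in eight of ten or more of these steps. For this step the sum is 51.2 kcal/mol and the barrier at ωB97M-V/def2-TZVP 50.7 kcal/mol: 0.5 kcal/mol apart, within the allowance; the allowance is the longer of the span's two sides, so a step beyond the span's nearer end can still lie within the allowance; with nothing added the two barriers lie 0.0 kcal/mol apart; this step is itself among the 55 steps counted.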